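Bonds to make and break in `Cc1ccc([C:1](=[O:8])[CH2:7][SiH:2](C)C)cc1>>Cc1ccc([C:1]([O:8][SiH:2](C)C)=[CH2:7])cc1`: Si2-O8 has to form and Si2-C7 has to break. The step drawn here, read from left to right, is a 1,3-shift of a silyl group from carbon to oxygen. There is one molecule on each side, with the same atoms on both, so the step is an isomerisation. Left side first. The reactant is a ketone: C1 carries O8 by a double bond, and its other two bonds go to a benzene ring and to the methylene carbon C7. The ring has two substituents, C1 and a methyl group, set para to each other, and none of the ring's bonds changes in the drawing. C7 bears two hydrogens, and its other two bonds go to C1 and to Si2. Si2 has four neighbours: C7, two methyl groups and one hydrogen. O8 has C1 as its one neighbour. The chain O8, C1, C7, Si2 runs through all four reacting atoms, so Si2 starts out bonded to neither O8 nor C1. Besides the two bonds named at the start, C7-C1 rises to a double bond and C1-O8 drops to a single bond. The product is a silyl enol ether. New in it are the Si2-O8 bond and the C7-C1 double bond: C7 is now a terminal methylene, O8 bridges C1 and Si2, and Si2 has O8 as its fourth neighbour beside its two methyl groups and its hydrogen. Both barriers are electronic energies in the gas phase, counted from the reactant at its lowest located minimum, on geometries from B3LYP-D3(BJ)/def2-SVP. This step's barrier reads 31.7 kcal/mol at B3LYP/def2-SVP and 32.8 kcal/mol at B3LYP-D3(BJ)/def2-SVP, a move by +1.1 kcal/mol. Eight of ten of the 118 steps of its class computed alike show a move between -0.1 kcal/mol and +1.7 kcal/mol, with a median of +1.0 kcal/mol: this step lies inside that span. The barrier at B3LYP/def2-SVP with the class's median added came within 1.1 kcal/mol of the barrier at B3LYP-D3(BJ)/def2-SVP in eight of ten or more of these steps: allow for as much on a next step of the class. For this step the sum is 32.7 kcal/mol and the barrier at B3LYP-D3(BJ)/def2-SVP 32.8 kcal/mol: 0.1 kcal/mol apart, within the allowance; taken as it is, the barrier at B3LYP/def2-SVP misses that at B3LYP-D3(BJ)/def2-SVP by 1.1 kcal/mol; this step is itself among the 118 steps counted.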